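`O=[C:7]1[C@H:1]2[CH:8]=[C:9](C(F)(F)F)[C@@H:11]([O:6]1)[CH:2]=[C:10]2c1ccccn1>>O=[C:7]=[O:6].FC(F)(F)[c:9]1[cH:8][cH:1][c:10](-c2ccccn2)[cH:2][cH:11]1`

`C[C:9]1=[CH:8][C@H:1]2[C:7](=O)[O:6][C@@H:11]1[CH:2]=[C:10]2c1ccccn1>>C[c:9]1[cH:8][cH:1][c:10](-c2ccccn2)[cH:2][cH:11]1.O=[C:7]=[O:6]`

The pair shown is made of two reactions of a single class: from left to right as drawn, a retro-Diels-Alder loss of carbon dioxide from the bicyclic adduct of a 2-pyrone and an alkyne each time.

The single change between the two structures is the group on C9: the trifluoromethyl member carries a trifluoromethyl group there, the methyl member a methyl group. On the left of each reaction stands one bicyclic molecule. Its bridgeheads, C1 and C11, are joined by three bridges: C7 and O6, with C7 a carbonyl carbon bonded to C1 and O6 bonded to C11; C8 and C9, joined by a double bond; and C10 and C2, also joined by a double bond. A pyridine ring hangs on C10. On the right of each reaction stand two molecules. One is carbon dioxide, made of C7, O6 and the carbonyl oxygen. The other is a benzene ring built from C1, C8, C9, C11, C2 and C10.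

Two bonds are gone on the right: C1-C7 and C11-O6. No bond on the right joins atoms that were unbonded on the left. O6-C7 rises to a double bond. C1-C8, C1-C10, C9-C11 and C11-C2 gain double-bond character in the benzene ring, and C8-C9 and C10-C2, drawn double on the left, are ring bonds of that benzene on the right.

The changed group sits on C9, which is next to C11, one end of the broken C11-O6 bond, and two bonds away from C1, one end of the broken C1-C7 bond. In the benzene ring on the right, C9 stands opposite C10, the carbon with the pyridine ring.

One definition serves both members: right-hand side less left-hand side, taken between the separate, relaxed molecules of the two sides; lower means more negative or less positive, and a lower member is named only where the two differ by more than 1.0 kcal/mol; the structures of reactants and products were optimised once, at B3LYP-D3(BJ)/def2-SVP, and their harmonic frequencies come from that level too; the four reaction energies are computed at B3LYP-D3(BJ)/def2-SVP for the gas phase; free energy is meant at 298.15 K, with each molecule as an ideal gas at 1 atm; where one molecule becomes two, vibration is traded for the free motion of a further molecule, and the entropy so gained puts the reaction energy in free energy below the electronic one. The reaction energies in electronic energy are -46.1 kcal/mol (the trifluoromethyl member) and -44.7 kcal/mol (the methyl member); the difference comes to 1.4 kcal/mol, and the lower value belongs to the trifluoromethyl member. The trifluoromethyl member has a reaction energy of -60.8 kcal/mol in free energy, the methyl member one of -59.8 kcal/mol: too close to call, the difference being 1.0 kcal/mol. The difference, the methyl member's reaction energy less the trifluoromethyl member's, is what a formal exchange would cost or give: the methyl member's reaction forwards together with the trifluoromethyl member's backwards. As the kind of energy changes, the trifluoromethyl member's reaction energy shifts by -14.7 kcal/mol, the methyl member's by -15.1 kcal/mol; the difference was +1.4 kcal/mol and becomes +1.0 kcal/mol: a change of 0.4 kcal/mol. The count for this class covers 326 pairs built from 245 reactions: one reaction energy shifts by 13.4 kcal/mol and a pair's difference by 0.4 kcal/mol (median sizes); in eight pairs out of ten the difference changes by 0.8 kcal/mol at most; a lower member can be named in electronic energy in 247 pairs: in free energy the same member is lower in 213, the other in none, and the call is too close in 34; this pair is part of that count. If a further pair from the class is to be judged, the difference in electronic energy is kept as the estimate in free energy, with 0.8 kcal/mol either way covering eight cases out of ten; the ranking is kept in 213 of 247 ranked pairs; single reaction energies are shifted at least twice as much, 13.4 kcal/mol against 0.4 kcal/mol in the median; the 0.8 kcal/mol reflects how the differences scatter, not how accurate the harmonic treatment is. In this pair the difference changes by 0.4 kcal/mol, within the rule's 0.8 kcal/mol; the ranking that can be given in electronic energy, with the trifluoromethyl member lower, is too close to call in free energy.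

How often such an estimate holds was counted on some computed cases of the class; for further cases it may hold less often.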